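The azide `O=[N+]([O-])c1ccc([N:6]=[N+:3]=[N-:8])cc1` has a nitrophenyl ring on N6, with the nitro group para to the azide chain. N3 stands in the middle of that chain with a formal positive charge, and N8 stands at its free end with a formal negative charge and no group on it. The alkyne `FC(F)(F)C[C:1]#[CH:7]` has two different ends: C7 carries only hydrogen, while C1 carries a methylene group that bears a trifluoromethyl group. Each molecule has one reacting end with a substituent and one end without.

Which atoms can join? The substituted carbon at terminal nitrogen path, here the terminal-nitrogen path, is drawn as `O=[N+]([O-])c1ccc([N:6]=[N+:3]=[N-:8])cc1.FC(F)(F)C[C:1]#[CH:7]>>O=[N+]([O-])c1ccc(-[n:6]2[n:3][n:8][c:1](CC(F)(F)F)[cH:7]2)cc1`: N6-C7 forms and N8-C1 forms. The substituted carbon at substituted nitrogen path, here the substituted-nitrogen path, is drawn as `O=[N+]([O-])c1ccc([N:6]=[N+:3]=[N-:8])cc1.FC(F)(F)C[C:1]#[CH:7]>>O=[N+]([O-])c1ccc(-[n:6]2[n:3][n:8][cH:7][c:1]2CC(F)(F)F)cc1`: N6-C1 forms and N8-C7 forms. Both paths give a five-membered ring of three nitrogens and two carbons. In `O=[N+]([O-])c1ccc(-[n:6]2[cH:7][c:1](CC(F)(F)F)[n:8][n:3]2)cc1` the ring carbon with the trifluoroethyl group is bonded to N8, and the aryl ring on N6 has C7 beside it. In `O=[N+]([O-])c1ccc(-[n:6]2[n:3][n:8][cH:7][c:1]2CC(F)(F)F)cc1` the trifluoroethyl group stands on C1, bonded to N6, right beside the aryl ring.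

What should the structures alone say about the barriers? The forecaster reasoned that the substituted-nitrogen path would force the trifluoroethyl group and the aryl ring into adjacent positions of the forming ring. The aryl ring would have to twist out of plane there, and this should cost energy at the transition state. The forecaster thought that the nitro group would lower the azide orbitals and that the trifluoroethyl group would pull electron density away from C1. That should leave C7 the better partner for N8, though this bias was expected to be weak. The forecaster judged that the adjacent placing would outweigh this bias. The forecaster expected that the terminal-nitrogen path would have the lower barrier.

Here the level is ωB97M-V/def2-TZVP//B3LYP-D3(BJ)/def2-SVP in the gas phase, energies are told in electronic energy and a barrier is measured from the separated molecules, save where something else is named. The blind forecast that the substituted carbon at terminal nitrogen path would have the lower barrier does not hold: the barrier in electronic energy above the separated molecules at ωB97M-V/def2-TZVP//B3LYP-D3(BJ)/def2-SVP in the gas phase on the substituted carbon at terminal nitrogen path, 19.5 kcal/mol, and that on the substituted carbon at substituted nitrogen path, 20.4 kcal/mol, are about the same.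

What do the two saddle points look like? Follow the forming bonds from the separated molecules to the optimised structures. The calculation has N6-C7 at 2.24 Å and N8-C1 at 2.13 Å at the transition state of the substituted carbon at terminal nitrogen path. The other saddle point has N6-C1 at 2.29 Å and N8-C7 at 2.06 Å at the transition state of the substituted carbon at substituted nitrogen path.

How far apart do the two barriers stand? The barrier in electronic energy above the separated molecules at ωB97M-V/def2-TZVP//B3LYP-D3(BJ)/def2-SVP in the gas phase of the substituted carbon at substituted nitrogen path and that of the substituted carbon at terminal nitrogen path lie 0.9 kcal/mol apart, which counts as about the same. The substituted carbon at terminal nitrogen path and the substituted carbon at substituted nitrogen path lie too close to name a winner.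

The next measure is the bond order: bond orders are Wiberg bond orders in the IAO basis, at B3LYP-D3(BJ)/def2-SVP. How far have the forming bonds come at the two saddle points? The mean share of their change in bond order that the two forming bonds have made at the transition state of the substituted carbon at terminal nitrogen path, 22%, and that at the transition state of the substituted carbon at substituted nitrogen path, 23%, are about the same, and the transition state is early in both paths.

Do the two forming bonds of each path keep pace with each other? The synchronicity at the transition state of the substituted carbon at terminal nitrogen path, 0.95, is larger than that at the transition state of the substituted carbon at substituted nitrogen path, 0.86. For the terminal-nitrogen path the pair can be named: at the transition state of the substituted carbon at terminal nitrogen path, N8-C1 and N6-C7 are about equally far along.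

And the two products, each taken as a relaxed molecule? The reaction energy in electronic energy between the separate, relaxed molecules of the two sides at ωB97M-V/def2-TZVP//B3LYP-D3(BJ)/def2-SVP in the gas phase on the substituted carbon at substituted nitrogen path, -69.8 kcal/mol, is higher than that on the substituted carbon at terminal nitrogen path, -72.3 kcal/mol.

A last question: how do the barriers read on the method that gave the geometries? The barrier in electronic energy above the separated molecules at B3LYP-D3(BJ)/def2-SVP in the gas phase on the substituted carbon at terminal nitrogen path, 13.5 kcal/mol, and that on the substituted carbon at substituted nitrogen path, 13.7 kcal/mol, are about the same.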